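Question: for `COC(=O)C[N+:9](=[CH2:8])[O-:3].c1coc([C:2]#[N:4])n1>>COC(=O)C[N:9]1[CH2:8][N:4]=[C:2](c2ncco2)[O:3]1`, which bonds among C8, N4, C2, O3 and N9 are made and broken, and where does the barrier of this step stand at two kinds of calculation and among the steps of its class?

As drawn, from left to right, this step is a 1,3-dipolar cycloaddition of a nitrone to a nitrile.

Two bonds have to be made, C8-N4 and O3-C2, and no bond breaks outright. C8-N9 drops to a single bond, and N4-C2 drops to a double bond.

The nitrone supplies three of the reacting atoms, in the chain C8, N9, O3. C8 is a methylene end, doubly bonded to N9 and bearing two hydrogens. N9 carries the formal positive charge and, as its third substituent, a methylene group that leads on to the methyl ester group. O3 carries the formal negative charge and has N9 as its only neighbour.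

The nitrile supplies the other two reacting atoms, C2 and N4, joined by a triple bond. N4 is the terminal atom and bears nothing beyond C2. C2 bears the oxazole ring, attached through the ring carbon that stands between the ring oxygen and the ring nitrogen. No bond of that ring is among those that change.

The methylene end of the nitrone pairs with the nitrogen end of the nitrile, and the oxygen end pairs with the carbon that bears the oxazole ring. At the saddle point the reacting atoms form a ring of five atoms.

The product carries a new five-membered ring, closed by C8-N4 and O3-C2, and no formal charges remain. N4 now has its double bond to C2, which keeps the oxazole ring, and N9 keeps the ester side chain.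

On geometries from B3LYP-D3(BJ)/def2-SVP throughout: electronic energies in the gas phase, with barriers from the separated molecules.

This step's barrier reads 9.4 kcal/mol at M06-2X/def2-TZVP and 8.3 kcal/mol at ωB97M-V/def2-TZVP, a move by -1.1 kcal/mol.

The 36 steps of its class computed alike show -1.3 kcal/mol in the median for that change, eight of ten between -1.6 kcal/mol and -0.9 kcal/mol: this step lies inside that span.

For a next step of this class computed alike: add the class's median to the barrier at M06-2X/def2-TZVP and allow for 0.4 kcal/mol: in eight of ten or more of these steps the sum lay that near the barrier at ωB97M-V/def2-TZVP.

For this step too the sum came within the allowance: 8.1 kcal/mol, 0.2 kcal/mol from its barrier at ωB97M-V/def2-TZVP; with nothing added the two barriers lie 1.1 kcal/mol apart; this step is itself among the 36 steps counted.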